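Start with the drawing. `C[C:5](C)=[N+:9]=[N-:6]` has two methyl groups on its carbon end, C5, then the central nitrogen N9 and the terminal nitrogen N6, which carries no group at all. `CCOC(=O)C[C:1]#[CH:7]` is a terminal alkyne: C7 carries only its hydrogen, and C1 carries a methylene that leads on to the ester group, one carbon removed from the triple bond.

The two molecules can meet in two ways, and each way ends in a five-membered ring made of C1, C7, C5, N9 and N6. On the substituted carbon at carbon path, the new bonds are C5-C1 and N6-C7: `C[C:5](C)=[N+:9]=[N-:6].CCOC(=O)C[C:1]#[CH:7]>>CCOC(=O)C[C:1]1=[CH:7][N:6]=[N:9][C:5]1(C)C`. On the substituted carbon at nitrogen path, the partners are swapped and the new bonds are C5-C7 and N6-C1: `C[C:5](C)=[N+:9]=[N-:6].CCOC(=O)C[C:1]#[CH:7]>>CCOC(=O)C[C:1]1=[CH:7][C:5](C)(C)[N:9]=[N:6]1`. Each product keeps a ring double bond between C1 and C7 and a double bond between the two nitrogens, and C5 becomes a ring carbon holding both methyl groups. C5-N9 drops to a single bond on both paths. The chain-bearing C1 ends up beside C5 in the one product and beside N6 in the other.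

From the structures the forecaster reasoned that C5 would be the nucleophilic end of the dipole and N6 the electrophilic end. It reasoned that the ester group should pull on the triple bond only weakly through the saturated carbon. The forecaster expected that the filled orbital of the dipole would do the main work with the empty orbital of the alkyne. It took that empty orbital to have its larger coefficient on C7, and the chain on C1 to push electron density toward C7; the first is probably mistaken, since such a push tends to make the empty orbital larger on C1. On the forecaster's premise about that orbital, bonding C5 to C7 should suit the polarisation of the alkyne, while bonding C5 to C1 should oppose it. The forecaster expected that the two methyl groups on C5 would get in the way near the chain on C1, while the slender N6 should tolerate the substituted carbon easily. The forecaster expected that the substituted carbon at nitrogen path would have the lower barrier. It also guessed a margin between the two barriers, since on its reasoning both effects should act in the same direction but the alkyne should be only weakly polarised.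

What follows is electronic energy at ωB97M-V/def2-TZVP on geometries from B3LYP-D3(BJ)/def2-SVP in the gas phase, with each barrier counted from the separated molecules, wherever nothing else is named. As for the two barriers, the blind forecast that the substituted carbon at nitrogen path would have the lower barrier holds: the barrier in electronic energy above the separated molecules at ωB97M-V/def2-TZVP//B3LYP-D3(BJ)/def2-SVP in the gas phase on the substituted carbon at nitrogen path, 11.3 kcal/mol, is lower than that on the substituted carbon at carbon path, 12.5 kcal/mol. The blind forecast of 3.0 kcal/mol for the gap by which the substituted carbon at nitrogen path would lie below the other, both barriers taken in electronic energy above the separated molecules at ωB97M-V/def2-TZVP//B3LYP-D3(BJ)/def2-SVP in the gas phase, came out 1.8 kcal/mol too large, which counts as a hit.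

In the calculation, the barrier in electronic energy above the separated molecules at ωB97M-V/def2-TZVP//B3LYP-D3(BJ)/def2-SVP in the gas phase of the substituted carbon at carbon path lies 1.2 kcal/mol above that of the substituted carbon at nitrogen path. With both saddle points in hand, the substituted carbon at nitrogen path is favoured over the substituted carbon at carbon path, of the paths computed.

Now to the transition states. In each one the reacting atoms form a ring of five atoms. By bond order is meant the Wiberg bond order in the IAO basis, by charge the IAO charge, at B3LYP-D3(BJ)/def2-SVP. As to position along the path, the transition state is early in both paths. The two paths are about the same in the mean share of their change in bond order that the two forming bonds have made, the charge on C5 and the charge on N6, all at the transition state.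

One more measure sets the two forming bonds of a path against each other. The synchronicity at the transition state of the substituted carbon at carbon path, 0.93, is larger than that at the transition state of the substituted carbon at nitrogen path, 0.83.

The two alkyne carbons come next. The calculation shows C1 with a charge of -0.08 e at the transition state of the substituted carbon at carbon path, beside C7 with a charge of -0.24 e. For the rival path it shows C1 with a charge of -0.06 e at the transition state of the substituted carbon at nitrogen path, beside C7 with a charge of -0.26 e.

Then the two products, built from the same ring atoms joined in a different sequence. The reaction energy in electronic energy between the separate, relaxed molecules of the two sides at ωB97M-V/def2-TZVP//B3LYP-D3(BJ)/def2-SVP in the gas phase on the substituted carbon at nitrogen path, -62.0 kcal/mol, and that on the substituted carbon at carbon path, -61.8 kcal/mol, are about the same.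

A final look goes back to the two barriers. The barrier in electronic energy above the separated molecules at B3LYP-D3(BJ)/def2-SVP in the gas phase on the substituted carbon at nitrogen path, 8.9 kcal/mol, and that on the substituted carbon at carbon path, 8.9 kcal/mol, are about the same.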